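`CC[C@@H:4](C)[c:3]1[n:7][o:9][c:1](=O)[o:2]1>>CC[C@@H:4](C)[N:7]=[C:3]=[O:2].O=[C:1]=[O:9]`

`COC(OC)[C@@H:4](C)[c:3]1[n:7][o:9][c:1](=O)[o:2]1>>COC(OC)[C@@H:4](C)[N:7]=[C:3]=[O:2].O=[C:1]=[O:9]`

Each of the two reactions drawn here, read from left to right, is a loss of carbon dioxide from a dioxazolone to an isocyanate (the Lossen type).

The single change between the two structures is the group on C4: the ethyl member has an ethyl group there, and the dimethoxymethyl member has a carbon bearing two methoxy groups and one hydrogen. The rest of the drawing is identical. Each molecule is built on a five-membered ring running C3, N7, O9, C1, O2 and back to C3, with a carbonyl oxygen on C1 outside the ring. C3 is the ring carbon that carries the side chain, and the link to it is C4, a stereocentre that also holds a methyl group and a hydrogen. In both reactions the ring comes apart: N7-O9 breaks, C1-O2 breaks and C4-C3 breaks, and a new bond, C4-N7, forms. C3-O2 rises to a double bond, and O9-C1 rises to a double bond. The varied group stands directly on C4, an atom that changes its bonding partner: C4 leaves C3 and ends up on N7. Each reaction gives two molecules: an isocyanate, in which N7 carries C4 and is double-bonded to C3, which keeps O2, and carbon dioxide, made of C1, O9 and the former carbonyl oxygen.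

A gap is called only where it is larger than 1.0 kcal/mol; the two barriers have one kind of zero: the reactant at its lowest located minimum; the geometries come from B3LYP-D3(BJ)/def2-SVP for both kinds of energy, the harmonic frequencies from the same level; the level B3LYP-D3(BJ)/def2-SVP and the gas phase hold for every barrier here; the free energies are for 298.15 K, each molecule taken as an ideal gas at 1 atm.

In electronic energy the barrier is 36.8 kcal/mol for the ethyl member and 37.9 kcal/mol for the dimethoxymethyl member: the ethyl member has the lower one, by 1.1 kcal/mol.

In free energy the calculation gives 32.9 kcal/mol for the ethyl member and 33.8 kcal/mol for the dimethoxymethyl member; with 0.9 kcal/mol between the two, the barriers are too close to call.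

The ethyl member's barrier moves by -3.9 kcal/mol from electronic energy to free energy, the dimethoxymethyl member's by -4.1 kcal/mol; the gap between the two, counted as the dimethoxymethyl member's barrier less the ethyl member's, changes from +1.1 kcal/mol to +0.9 kcal/mol, by 0.2 kcal/mol.

Taking the counted pairs of the class together, 269 pairs of 190 reactions, the sizes of the moves have these medians: 4.3 kcal/mol for a barrier, 0.2 kcal/mol for a gap; for eight of ten gaps the move is 0.5 kcal/mol or less; the order that is called in electronic energy, in 63 pairs, stands in free energy in 36, is turned round in none and is too close to call in 27; this pair is among those counted.

If a further pair of this class is in question, the gap in free energy is estimated as the gap in electronic energy, plus or minus 0.5 kcal/mol in eight cases of ten; the barriers themselves move at least twice as far: 4.3 kcal/mol in the median against 0.2 kcal/mol; these numbers are on the change of the kind of energy alone, not on how true the harmonic treatment is.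

Worked on this pair: a move of 0.2 kcal/mol, within the 0.5 kcal/mol that eight of ten keep; and the order that is called in electronic energy cannot be called in free energy.

How often such an estimate holds was counted on some computed cases of the class; for further cases it may hold less often.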